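Look at the groups on the ring atoms in this reaction: `O=[c:4]1[o:6][n:5][c:1](-[c:9]2ccc(C(F)F)cc2)[o:7]1>>O=[C:4]=[O:6].FC(F)c1cc[c:9]([N:5]=[C:1]=[O:7])cc1`. The ring of `O=[c:4]1[o:6][n:5][c:1](-[c:9]2ccc(C(F)F)cc2)[o:7]1` has five members. C1 carries the aryl ring through C9, and that aryl ring has a difluoromethyl group para to C9. N5 is bonded to C1 and to O6. C4 is bonded to O6 and O7, and it carries a carbonyl oxygen.

What must change? C9-C1 breaks, N5-O6 breaks and C4-O7 breaks, while C9-N5 forms. C1-O7 rises to a double bond, and O6-C4 rises to a double bond.

The step drawn here, read from left to right, is a loss of carbon dioxide from a dioxazolone to an isocyanate (the Lossen type).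

What would you guess from the structures alone? The forecaster reasoned that the weak nitrogen-oxygen bond should act as the trigger. It reasoned that the aryl ring should shift to N5 in concert with the ring opening. The forecaster judged that this concert should keep the barrier under the full energy of that bond. The forecaster thought that the para difluoromethyl group should hinder the aryl shift slightly. The forecaster reasoned that two very stable products and two new pi systems should make the step strongly downhill.

So how high is the climb? Energies are given in electronic energy at ωB97M-V/def2-TZVP//B3LYP-D3(BJ)/def2-SVP in the gas phase, unless something else is named, and a barrier is counted from the reactant at its lowest located minimum. The calculation finds a barrier of 45.1 kcal/mol in electronic energy above the reactant at its lowest located minimum at ωB97M-V/def2-TZVP//B3LYP-D3(BJ)/def2-SVP in the gas phase. Concerning the height of this climb, the blind forecast of 32.0 kcal/mol for the barrier in electronic energy above the reactant at its lowest located minimum at ωB97M-V/def2-TZVP//B3LYP-D3(BJ)/def2-SVP in the gas phase was 13.1 kcal/mol too low.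

What happens when you leave the bare electronic energy? With the zero-point term you reach a barrier of 41.8 kcal/mol in electronic energy with zero-point energy above the reactant at its lowest located minimum at ωB97M-V/def2-TZVP//B3LYP-D3(BJ)/def2-SVP in the gas phase. Next comes enthalpy, with a barrier of 42.6 kcal/mol in enthalpy above the reactant at its lowest located minimum at ωB97M-V/def2-TZVP//B3LYP-D3(BJ)/def2-SVP in the gas phase. Harmonic free energy then gives a barrier of 40.4 kcal/mol in free energy (harmonic, 1 atm) above the reactant at its lowest located minimum at ωB97M-V/def2-TZVP//B3LYP-D3(BJ)/def2-SVP in the gas phase. Going from electronic energy to free energy (harmonic, 1 atm) at B3LYP-D3(BJ)/def2-SVP in the gas phase lowers the barrier, counted from the reactant at its lowest located minimum, by 4.7 kcal/mol.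

The treatment of low modes after Grimme gives each vibration an entropy between that of a harmonic oscillator and that of a free rotor, closer to the rotor the softer the vibration, while zero-point energy and enthalpy stay harmonic. With that treatment you get a barrier of 40.9 kcal/mol in free energy (low modes after Grimme, 1 atm) above the reactant at its lowest located minimum at ωB97M-V/def2-TZVP//B3LYP-D3(BJ)/def2-SVP in the gas phase.

Now change the standard state. The harmonic treatment gives a barrier of 40.4 kcal/mol in free energy (harmonic, 1 M) above the reactant at its lowest located minimum at ωB97M-V/def2-TZVP//B3LYP-D3(BJ)/def2-SVP in the gas phase. The low-mode treatment gives a barrier of 40.9 kcal/mol in free energy (low modes after Grimme, 1 M) above the reactant at its lowest located minimum at ωB97M-V/def2-TZVP//B3LYP-D3(BJ)/def2-SVP in the gas phase.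

From where do you count? Every barrier so far starts at the reactant's lowest minimum. Back in electronic energy, the minimum at the reactant end of the path is a starting point of its own, and from it you have a barrier of 45.0 kcal/mol in electronic energy above the minimum at the reactant end of the path at ωB97M-V/def2-TZVP//B3LYP-D3(BJ)/def2-SVP in the gas phase.

And where does the step lead?

The path ends with a -41.5 kcal/mol reaction energy in electronic energy between the minima at the two ends of the path at ωB97M-V/def2-TZVP//B3LYP-D3(BJ)/def2-SVP in the gas phase. The geometry level shows a -46.5 kcal/mol reaction energy in electronic energy between the minima at the two ends of the path at B3LYP-D3(BJ)/def2-SVP in the gas phase. The separated products give a -38.7 kcal/mol reaction energy in electronic energy between the separate, relaxed molecules of the two sides at ωB97M-V/def2-TZVP//B3LYP-D3(BJ)/def2-SVP in the gas phase. The blind forecast of -60.0 kcal/mol for the reaction energy in electronic energy between the separate, relaxed molecules of the two sides at ωB97M-V/def2-TZVP//B3LYP-D3(BJ)/def2-SVP in the gas phase was 21.3 kcal/mol too low.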